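The bond to be broken in `O=[C:5]1[CH:8]=[C:7](c2ccccc2)[C@H:6]1c1ccncc1>>O=[C:5]=[CH:8]/[C:7](c1ccccc1)=[CH:6]\c1ccncc1` is C5-C6, and no new bond has to be made between atoms that stand apart in the reactant. On the left, C5, C8, C7 and C6 make up a four-membered ring. C5 carries the carbonyl oxygen, C8 carries a hydrogen and is doubly bonded to C7, C7 bears the phenyl group, and C6 bears a hydrogen and the pyridyl group. On the right the ring is gone: the same carbons form an open chain, with the oxygen on C5 at one end and the pyridyl group on C6 at the other. Breaking C5-C6 leaves each of these two carbons short of a bond, and the drawn product shows how that is settled: C5-C8 rises to a double bond, C7-C6 rises to a double bond, and C8-C7 drops to a single bond. As drawn, from left to right, this step is an electrocyclic ring opening of a cyclobutenone to a vinylketene.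

The saddle point between these two structures and the minima on both sides were optimised at B3LYP-D3(BJ)/def2-SVP; every other level named below is a single point on those same geometries. How high is the barrier to opening the ring at each level, and what reaction energy goes with it? How far does each barrier lie from the value at the geometry's own level? Barriers are counted from the minimum at the reactant end of the path; unless something else is named they are given in electronic energy, in the gas phase, at B3LYP-D3(BJ)/def2-SVP.

The geometry's own level comes first, with a barrier in electronic energy above the minimum at the reactant end of the path at B3LYP-D3(BJ)/def2-SVP in the gas phase that comes to 23.7 kcal/mol for the opening of the ring. Alongside it stands a 0.3 kcal/mol reaction energy in electronic energy between the minima at the two ends of the path at B3LYP-D3(BJ)/def2-SVP in the gas phase.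

Next comes a level that differs from the geometry's own in both functional and basis set. On the same structures the calculation gives a barrier in electronic energy above the minimum at the reactant end of the path at M06-2X/6-31G(d)//B3LYP-D3(BJ)/def2-SVP in the gas phase that comes to 27.9 kcal/mol. The reaction here carries a 2.1 kcal/mol reaction energy in electronic energy between the minima at the two ends of the path at M06-2X/6-31G(d)//B3LYP-D3(BJ)/def2-SVP in the gas phase. Going from B3LYP-D3(BJ)/def2-SVP to M06-2X/6-31G(d)//B3LYP-D3(BJ)/def2-SVP, in electronic energy in the gas phase, raises the barrier, counted from the minimum at the reactant end of the path, by 4.2 kcal/mol.

Two levels remain, and they share one functional while their basis sets differ. The first of them uses the basis set of the geometry's own level. Its single points return a barrier in electronic energy above the minimum at the reactant end of the path at ωB97X-D/def2-SVP//B3LYP-D3(BJ)/def2-SVP in the gas phase that comes to 29.9 kcal/mol. Paired with that barrier is a 5.0 kcal/mol reaction energy in electronic energy between the minima at the two ends of the path at ωB97X-D/def2-SVP//B3LYP-D3(BJ)/def2-SVP in the gas phase. Going from B3LYP-D3(BJ)/def2-SVP to ωB97X-D/def2-SVP//B3LYP-D3(BJ)/def2-SVP, in electronic energy in the gas phase, raises the barrier, counted from the minimum at the reactant end of the path, by 6.2 kcal/mol.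

The last level keeps that functional and takes another basis set. The ring opening now carries a barrier in electronic energy above the minimum at the reactant end of the path at ωB97X-D/def2-TZVP//B3LYP-D3(BJ)/def2-SVP in the gas phase that comes to 28.4 kcal/mol. For the two ends of the path there is a 3.2 kcal/mol reaction energy in electronic energy between the minima at the two ends of the path at ωB97X-D/def2-TZVP//B3LYP-D3(BJ)/def2-SVP in the gas phase. Going from B3LYP-D3(BJ)/def2-SVP to ωB97X-D/def2-TZVP//B3LYP-D3(BJ)/def2-SVP, in electronic energy in the gas phase, raises the barrier, counted from the minimum at the reactant end of the path, by 4.7 kcal/mol.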